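Can you walk me through this step, bond by bond: `c1coc(C[C:9](Cc2ncco2)=[O+:7][O-:1])n1.C[OH:8]>>C[O:8][C:9](Cc1ncco1)(Cc1ncco1)[O:7][OH:1]`?

Gladly. Begin with the bonds as drawn: C9-O8 forms, O1-H8 forms and O8-H8 breaks. The drawn double bond C9-O7 drops to a single bond. As drawn, from left to right, this step is a gas-phase addition of the O-H bond of a single water or alcohol molecule across a carbonyl oxide. Partner A is `[O-:1][O+:7]=[C:9](Cc1ncco1)Cc1ncco1`, which bears O1, O7 and C9, and partner B is `C[OH:8]`, which bears H8 and O8.

Now look at what surrounds the reacting atoms. Two methylene groups sit on C9. Each of them leads to a ring of five atoms, with one oxygen and one nitrogen in it. In the drawing O7 carries a positive formal charge and O1 a negative one, while O8 carries a methyl group and H8. On the product side C9 holds O8 and O7, and O7 is joined to O1, which now holds the former H8. So the hydrogen has to travel between two oxygen atoms.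

That leaves several open questions. Is there an intermediate on the way? How do the two bonds at H8 move along the path? And what does the saddle point look like? The path has a single stage. The saddle point shows 2.04 Å for C9-O8 and 1.45 Å for O1-H8 and 1.08 Å for O8-H8 at the transition state. Compare O8-H8 at 0.99 Å at the reactant end of the path, and then C9-O8 at 1.41 Å at the product end of the path and O1-H8 at 0.97 Å.

How far has each bond come by then? Bond orders are Wiberg bond orders in the IAO basis and charges are IAO charges, at B3LYP-D3(BJ)/def2-SVP. C9-O8 stands at 32% of its change in bond order at the transition state, O1-H8 stands at 23% of its change in bond order and O8-H8 stands at 22% of its change in bond order. Along the path O1-H8 and O8-H8 change together, and O1-H8 and O8-H8 are about equally far along at the transition state. Where between the two ends does the saddle point lie? The three forming and breaking bonds have made 26% of their change in bond order on average at the transition state, and the transition state is early.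

Which partner gives electrons? At that point partner B has given up 0.05 e of charge at the transition state, and partner A has taken up 0.05 e of charge at the transition state.

Now we can turn to the energies. What follows is free energy (low modes after Grimme, 1 atm) at ωB97M-V/def2-TZVP on geometries from B3LYP-D3(BJ)/def2-SVP in the gas phase wherever nothing else is named, with each barrier counted from the separated molecules. How high is the climb? The calculation gives a barrier of 10.3 kcal/mol in free energy (low modes after Grimme, 1 atm) above the separated molecules at ωB97M-V/def2-TZVP//B3LYP-D3(BJ)/def2-SVP in the gas phase.

What does it cost to bend each partner into shape? In the calculation, the electronic distortion energy of partner B at B3LYP-D3(BJ)/def2-SVP in the gas phase, 6.3 kcal/mol, is smaller than that of partner A, 19.5 kcal/mol. The bent partners then meet with an electronic interaction energy of -33.8 kcal/mol between the two distorted partners at the transition state at B3LYP-D3(BJ)/def2-SVP in the gas phase.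

And where does the step end? The computed end point is a reaction energy of -32.0 kcal/mol in free energy (low modes after Grimme, 1 atm) between the separate, relaxed molecules of the two sides at ωB97M-V/def2-TZVP//B3LYP-D3(BJ)/def2-SVP in the gas phase.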